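`Br[c:4]1o[cH:3][cH:5][cH:6]1.O=C/[CH:9]=[CH:2]/C(F)(F)F`

Two bonds have to be made, C4-C2 and C3-C9, and nothing in the drawing has to be broken outright. What else has to give way? Read it off the structures: `Br[c:4]1o[cH:3][cH:5][cH:6]1` meets `O=C/[CH:9]=[CH:2]/C(F)(F)F` and the result is `O=C[C@H:9]1[C@H:3]2O[C@:4](Br)([CH:6]=[CH:5]2)[C@@H:2]1C(F)(F)F`. C4 carries the bromine atom and C2 the trifluoromethyl group, while C9 sits next to the aldehyde group. Inside the furan, C4-C6 drops to a single bond and C5-C3 drops to a single bond, while C6-C5 rises to a double bond. In the alkene, C2-C9 drops to a single bond. At the saddle point the reacting atoms form a ring of six atoms, and the approach is exo, with the aldehyde carbonyl s-cis to the C2-C9 double bond.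

Before any height is quoted, what does a height refer to? The convention comes first: barriers are counted from the separated molecules; unless something else is named they are given in electronic energy, in the gas phase, at B3LYP-D3(BJ)/def2-SVP. The saddle point and the minima on both sides were optimised at that level, and every other level is a single point on those geometries.

How high is the barrier at the geometry's own level? The computed answer is a barrier of 11.7 kcal/mol in electronic energy above the separated molecules at B3LYP-D3(BJ)/def2-SVP in the gas phase. What does each of the other levels say of the same saddle point? One finds a barrier of 11.4 kcal/mol in electronic energy above the separated molecules at M06-2X/6-31G(d)//B3LYP-D3(BJ)/def2-SVP in the gas phase. Next stands a barrier of 16.5 kcal/mol in electronic energy above the separated molecules at M06-2X/def2-TZVP//B3LYP-D3(BJ)/def2-SVP in the gas phase. Then comes a barrier of 15.9 kcal/mol in electronic energy above the separated molecules at ωB97M-V/def2-TZVP//B3LYP-D3(BJ)/def2-SVP in the gas phase. The remaining entry is a barrier of 19.8 kcal/mol in electronic energy above the separated molecules at ωB97X-D/def2-TZVP//B3LYP-D3(BJ)/def2-SVP in the gas phase.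

And where does the product lie? The geometry's own level returns a reaction energy of -13.0 kcal/mol in electronic energy between the separate, relaxed molecules of the two sides at B3LYP-D3(BJ)/def2-SVP in the gas phase. Beside it stands a reaction energy of -19.3 kcal/mol in electronic energy between the separate, relaxed molecules of the two sides at M06-2X/6-31G(d)//B3LYP-D3(BJ)/def2-SVP in the gas phase. With the other basis set there is a reaction energy of -12.5 kcal/mol in electronic energy between the separate, relaxed molecules of the two sides at M06-2X/def2-TZVP//B3LYP-D3(BJ)/def2-SVP in the gas phase. The calculation also gives a reaction energy of -16.9 kcal/mol in electronic energy between the separate, relaxed molecules of the two sides at ωB97M-V/def2-TZVP//B3LYP-D3(BJ)/def2-SVP in the gas phase. The list closes with a reaction energy of -12.3 kcal/mol in electronic energy between the separate, relaxed molecules of the two sides at ωB97X-D/def2-TZVP//B3LYP-D3(BJ)/def2-SVP in the gas phase.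

How far does each barrier stand from that of the geometry's own level, and in which direction? Set against B3LYP-D3(BJ)/def2-SVP, M06-2X/6-31G(d)//B3LYP-D3(BJ)/def2-SVP moves the barrier, counted from the separated molecules, by 0.3 kcal/mol, which counts as about the same, both in electronic energy in the gas phase. Set against B3LYP-D3(BJ)/def2-SVP, M06-2X/def2-TZVP//B3LYP-D3(BJ)/def2-SVP raises the barrier, counted from the separated molecules, by 4.8 kcal/mol, both in electronic energy in the gas phase. Set against B3LYP-D3(BJ)/def2-SVP, ωB97M-V/def2-TZVP//B3LYP-D3(BJ)/def2-SVP raises the barrier, counted from the separated molecules, by 4.2 kcal/mol, both in electronic energy in the gas phase. Set against B3LYP-D3(BJ)/def2-SVP, ωB97X-D/def2-TZVP//B3LYP-D3(BJ)/def2-SVP raises the barrier, counted from the separated molecules, by 8.1 kcal/mol, both in electronic energy in the gas phase.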